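`C1CC([C@H:2]([O:9][CH:6]=[CH2:1])[CH:5]=[CH2:4])C1`

Six atoms make up the ring in which the bonds change: C1, C6, O9, C2, C5 and C4, arranged as a boat at the transition state. In the reactant `C1CC([C@H:2]([O:9][CH:6]=[CH2:1])[CH:5]=[CH2:4])C1`, these atoms form an open chain. It runs from the methylene end C1 through C6 to the ether oxygen O9, continues through C2 and C5, and ends at the methylene end C4. The molecule is thus an ether in which O9 joins a vinyl group, made up of C6 and C1, to the stereogenic carbon C2. Besides O9, C2 carries a hydrogen, a second vinyl group made up of C5 and C4, and a cyclobutyl group, attached through one of its ring carbons. The cyclobutyl group is the one substituent on the chain other than hydrogen. Its ring has four carbons.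

In the reaction, C1-C4 forms and joins the two methylene ends, while O9-C2 breaks and parts the ether oxygen from the stereogenic carbon. In the same step, C1-C6 drops to a single bond and C5-C4 drops to a single bond, C2-C5 rises to a double bond and C6-O9 rises to a double bond.

The product `C1CC(/[CH:2]=[CH:5]/[CH2:4][CH2:1][CH:6]=[O:9])C1` is an open-chain aldehyde. O9 is now the carbonyl oxygen on C6, which carries a hydrogen and is bonded to the methylene carbon C1. C1 is bonded in turn to the methylene carbon C4, and C4 to C5. The cyclobutyl group stays on C2, which now carries one hydrogen and stands at the far end of the chain from the carbonyl group. The stereogenic centre of the reactant is gone, and the double bond at that carbon, drawn trans, takes its place as the stereogenic element. The cyclobutane ring is drawn intact.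

A card of this reaction's class is counted over 42 reactions that we have computed ourselves, each with a path that joins its two ends; each is, as drawn, a Claisen-type [3,3]-sigmatropic rearrangement of an allyl vinyl or allyl aryl ether, sulfide or amine; all of them are computed here along the path that passes through a boat-shaped saddle point and forms the new stereogenic double bond in the (E) form, and start from a 4-substituted allyl vinyl ether. A barrier counts from the minimum at the reactant end of the path; all energies are electronic, at ωB97M-V/def2-TZVP//B3LYP-D3(BJ)/def2-SVP in the gas phase. Eight of ten barriers of the card lie between 32.3 kcal/mol and 36.5 kcal/mol; the median is 34.6 kcal/mol. How far such an estimate carries, the members show: left out in turn and given the median of the others, they are missed by 1.3 kcal/mol on the mean; for 76% of them the estimate lies within two kcal/mol. The card's estimate for this reaction, made without it, comes to 34.6 kcal/mol. Computed for this reaction itself, the barrier is 36.0 kcal/mol. Against the card's middle eight tenths this barrier lies inside the span. The estimate came out 1.4 kcal/mol too low, a miss about as large as the card's mean error of 1.3 kcal/mol. At the saddle point, C1-C4 measures 2.45 Å to 2.62 Å in eight of ten of the card's reactions, 2.56 Å by the card's estimate and 2.47 Å in the calculation; O9-C2 measures 2.00 Å to 2.08 Å in eight of ten of the card's reactions, 2.02 Å by the card's estimate and 2.01 Å in the calculation. By how far its bonds have changed, this is a central transition state.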